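Let us begin with what the forecaster could see: the structures, the bonds that change, the level, the medium and the question asked. It could see no number of the calculation. We put the step on the board: `C/[CH:5]=[CH:7]/[CH:1]=[CH2:4].O=C1C=CC(=O)[CH:9]=[C:2]1Br>>C[C@@H:5]1[CH:7]=[CH:1][CH2:4][C@@:2]2(Br)C(=O)C=CC(=O)[C@@H:9]12`. As drawn, from left to right, this step is a Diels-Alder reaction. Partner A is `[CH2:4]=[CH:1]/[CH:7]=[CH:5]/C`, which bears C1, C4, C5 and C7, and partner B is `O=C1C=CC(=O)[C:2](Br)=[CH:9]1`, which bears C2 and C9. Partner A carries a methyl group on C5. Partner B carries a bromine on C2, and C2 and C9 stand in a six-membered ring with two carbonyl groups. Reading across the arrow, two bonds form, C4-C2 and C5-C9. C2-C9 drops to a single bond, C4-C1 and C7-C5 each drop to a single bond, and C1-C7 rises to a double bond.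

From there the forecaster reasoned that partner B should be a strongly electron-poor dienophile. It expected both carbonyl groups to activate it and the bromine on C2 to polarise the double bond further. The forecaster argued that the methyl group on C5 should act as a weak donor and that the largest orbital amplitude should sit at C4. It reasoned that the large terminus C4 should pair with the bromine-bearing C2. It expected C4-C2 to be the shorter forming bond at the transition state. It expected C5-C9 to stay the longer one, since that bond would join the methyl-bearing carbon to the plain ring carbon. The forecaster reasoned that the barrier should lie in the range usual for an activated dienophile and a simple open-chain diene, and that the free energy should carry an entropic cost. The forecaster judged the transition state to be of ordinary central character, with the forming bonds expected to be partly made and the diene only partly flattened.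

Now the calculation. We have a saddle point with a single imaginary frequency of 416i cm-1, and the path runs in one stage. What do the frontier orbitals look like? Partner A has the HOMO of partner A at -6.2 eV at B3LYP-D3(BJ)/def2-SVP and the LUMO of partner A at -0.8 eV at B3LYP-D3(BJ)/def2-SVP. Partner B has the HOMO of partner B at -7.7 eV at B3LYP-D3(BJ)/def2-SVP and the LUMO of partner B at -3.9 eV at B3LYP-D3(BJ)/def2-SVP. Across the pair, the gap from the HOMO of partner B to the LUMO of partner A at B3LYP-D3(BJ)/def2-SVP, 6.9 eV, is larger than the gap from the HOMO of partner A to the LUMO of partner B at B3LYP-D3(BJ)/def2-SVP, 2.3 eV.

How high is the climb? Unless something else is named, barriers are counted from the separated molecules and given in free energy (low modes after Grimme, 1 M), in the gas phase, at ωB97M-V/def2-TZVP//B3LYP-D3(BJ)/def2-SVP. The transition state computed for this step is the exo one; the endo one lies lower in energy. The calculation asks 21.9 kcal/mol of electronic energy to distort partner A into its transition-state shape at B3LYP-D3(BJ)/def2-SVP in the gas phase. Next comes 13.9 kcal/mol of electronic energy to distort partner B into its transition-state shape at B3LYP-D3(BJ)/def2-SVP in the gas phase. Against these stands an electronic interaction energy of -27.0 kcal/mol between the two distorted partners at the transition state at B3LYP-D3(BJ)/def2-SVP in the gas phase. On that footing the step has a barrier that comes to 8.7 kcal/mol above the separated molecules, in electronic energy at B3LYP-D3(BJ)/def2-SVP in the gas phase. Now the free energy, with the method varied: the barrier in free energy (low modes after Grimme, 1 M) above the separated molecules in the gas phase, always with the saddle point and the minima on both sides as optimised at B3LYP-D3(BJ)/def2-SVP, comes to 23.2 kcal/mol at B3LYP-D3(BJ)/def2-SVP, 36.8 kcal/mol at B3LYP/6-31G(d), 22.6 kcal/mol at B3LYP-D3(BJ)/6-31G(d), 26.1 kcal/mol at M06-2X/6-31G(d) and 30.1 kcal/mol at ωB97M-V/def2-TZVP. The blind forecast of 23.0 kcal/mol for the barrier in free energy (low modes after Grimme, 1 M) above the separated molecules at ωB97M-V/def2-TZVP//B3LYP-D3(BJ)/def2-SVP in the gas phase was 7.1 kcal/mol too low. For the whole step we have a reaction energy that comes to -27.5 kcal/mol between the separate, relaxed molecules of the two sides, in free energy (low modes after Grimme, 1 M) at ωB97M-V/def2-TZVP//B3LYP-D3(BJ)/def2-SVP in the gas phase.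

Let us look at the geometry of the saddle point. The optimised structure has C4-C2 measuring 2.17 Å at the transition state. The forecast of 2.15 Å for C4-C2 was 0.02 Å too short, which counts as a hit. At the methyl-bearing end we read C5-C9 measuring 2.31 Å. The forecast of 2.55 Å for C5-C9 was 0.24 Å too long.

The bond orders are of Wiberg's kind, in the IAO basis and the charges are IAO charges, at B3LYP-D3(BJ)/def2-SVP. How much charge has crossed between the partners? Partner A has given up 0.23 e of charge at the transition state, and partner B has taken up 0.23 e of charge at the transition state. How far have the new bonds come? Here the saddle point shows a C4-C2 bond order of 0.40 at the transition state and a C5-C9 bond order of 0.33. C4-C2 has covered 40% of the way to its product bond order, and C5-C9 has covered 35% of the way to its product bond order. On average the two forming bonds stand at 37% of their change in bond order. The blind forecast that the transition state would be central does not hold: this is an early transition state.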